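Bonds to make and break in `CS[C:7](=[S:9])[O:2][C@@H:4](C=O)[CH3:6]>>CS[C:7]([SH:9])=[O:2].O=C[CH:4]=[CH2:6]`: H6-S9 has to form, while H6-C6 and C4-O2 have to break. As drawn, from left to right, this step is a Chugaev elimination.

Note to self on the reactant, `CS[C:7](=[S:9])[O:2][C@H:4]([CH3:6])C=O`: it is a xanthate ester. C7 is the thiocarbonyl carbon, and it carries three things: S9 as the double-bonded sulfur, a methylthio group, and O2, the oxygen that ties it to the rest of the molecule. O2 sits on C4, a stereocentre that also carries one hydrogen, a formyl group and C6. C6 is a methyl carbon, and H6 is one of its three hydrogens. Along the drawn bonds, S9 reaches H6 through C7, O2, C4 and C6. At the saddle point the reacting atoms H6, S9, C7, O2, C4 and C6 form a ring of six atoms, and the formyl carbonyl group is s-trans to the forming C6-C4 double bond. No bond of the formyl group or of the methylthio group changes.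

One molecule in, two out. The piece holding C7 leaves as `CS[C:7](=[O:2])[SH:9]`: S9 now bears the former H6, C7-S9 drops to a single bond, and O2-C7 rises to a double bond. The other piece is acrolein, `[CH2:6]=[CH:4]C=O`: C6-C4 rises to a double bond, which makes C6 a methylene end, and C4 keeps its hydrogen and its formyl group. The stereocentre at C4 is gone.

Electronic energies in the gas phase, barriers from the reactant at its lowest located minimum; both levels on geometries from B3LYP-D3(BJ)/def2-SVP. At B3LYP/def2-SVP this step's barrier is 37.9 kcal/mol, at B3LYP-D3(BJ)/def2-SVP 37.7 kcal/mol: a move by -0.2 kcal/mol. Eight of ten of the 105 steps of its class computed alike show a move between -1.7 kcal/mol and +0.7 kcal/mol, with a median of -0.4 kcal/mol: this step lies inside that span. The class's median move, -0.4 kcal/mol, is small: what counts on a next step of this class computed alike is the allowance: the barrier at B3LYP/def2-SVP with the median added came within 1.3 kcal/mol of the barrier at B3LYP-D3(BJ)/def2-SVP in eight of ten or more of these steps. For this step too the sum came within the allowance: 37.5 kcal/mol, 0.2 kcal/mol from its barrier at B3LYP-D3(BJ)/def2-SVP; with nothing added the two barriers lie 0.2 kcal/mol apart; this step is itself among the 105 steps counted.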